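Start with the groups around the reacting atoms in `C/[N+:7]([CH2-:1])=[CH:6]/C.C[C:3]#[C:9]Br>>C[N:7]1[CH2:1][C:9](Br)=[C:3](C)[C@@H:6]1C`. The step drawn here, read from left to right, is a 1,3-dipolar cycloaddition of an azomethine ylide to an alkyne. In the ylide, C1 is a methylene end with a formal negative charge, N7 carries a formal positive charge and a methyl group, and C6, double-bonded to N7, bears a methyl group and one hydrogen. In the alkyne, C3 bears a methyl group and C9 bears bromine. Two bonds form, C6-C3 and C1-C9. C6-N7 drops to a single bond, and C3-C9 goes from triple to double. The product is a neutral five-membered ring containing nitrogen, with C3 and C9 as the ends of its carbon-carbon double bond and C6 as a stereocentre.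

Geometries from B3LYP-D3(BJ)/def2-SVP; on them electronic energies in the gas phase, barriers from the complex of the two partners. -2.4 kcal/mol: by so much this step's barrier moves from B3LYP/def2-SVP, 6.7 kcal/mol, to B3LYP-D3(BJ)/def2-SVP, 4.3 kcal/mol. Of its class 37 steps are computed alike: for them that move has a median of -2.3 kcal/mol, and eight of ten lie between -3.1 kcal/mol and -1.0 kcal/mol: this step lies inside that span. The barrier at B3LYP-D3(BJ)/def2-SVP of a next step computed alike is estimated by its barrier at B3LYP/def2-SVP with the class's median added, give or take 1.3 kcal/mol: eight of ten or more of the steps counted came within the allowance. If nothing is added, this step's barrier at B3LYP/def2-SVP is 2.4 kcal/mol off the one at B3LYP-D3(BJ)/def2-SVP; counting the median in, the sum is 4.4 kcal/mol, the distance 0.1 kcal/mol: within the allowance. This step is one of the 37 steps counted.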